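`n1(c(cnc1)[C@@H](OCc1ccc(C#N)cc1)c1[cH:3][c:1]([c:6]([C:5]#N)cc1)-[c:2]1[cH:7]ccc[c:9]1[CH2:8]O)C` is case A. I walk it from the methylated imidazole end. A ring carbon there holds a stereocentre. That centre carries a benzene ring and an ether oxygen. The oxygen leads to a benzyl group whose cyano group sits opposite the methylene. I follow the benzene ring instead. It is joined at C1-C2 to a second benzene ring, and there I stop. Next to the axis of case A, C9 bears a methylene carbon, C7 bears a hydrogen, C6 bears a cyano group and C3 bears a hydrogen. The methylene C8 ends in a hydroxyl group.

`FC([c:20]1[c:14](-[n:19]2[c:21]([CH2:11][CH3:15])[cH:18]c(/C=C3/NC(=C(C3=O)C(OCC)=O)C)[c:22]2[CH2:10]C)[cH:13]ccc1)(F)[F:16]` is case B. I walk it from the ethyl ester. The ester sits on a five-membered ring that also holds a methyl group, a nitrogen bearing hydrogen and a ketone. An exocyclic double bond leads from that ring to a pyrrole. The pyrrole nitrogen N19 holds a benzene ring, and there I stop. Around N19-C14 of case B, C20 bears a trifluoromethyl group, C13 bears a hydrogen, C21 bears a methylene carbon and C22 bears a methylene carbon. Both of those methylene carbons belong to ethyl groups. The geometries and energies were produced by a neural network potential, OrbMol v2.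

I lay the two axes side by side. Each links two aromatic rings, and each has a methylene group beside it. Case A joins two benzene rings through carbon atoms. Case B joins a pyrrole through its nitrogen to a benzene ring. In case A two flanking carbons hold hydrogen, and in case B one does. The step, each time, is a turn around the bond that joins two aromatic rings, by way of the flat form.

Which atoms pass in case A? Going through the plane brings C6 of case A past C7 and C3 past C9. Each pass pairs a substituted carbon with a carbon bearing hydrogen. The twist about C1-C2 of case A is about 60° in the starting form, 2° at the top of the barrier and about 55° in the final form. C9-C8 of case A turns as well on the way. Where C6 of case A passes C7, the nearest approach is C5···H7 at 2.04 Å. Gas-phase electronic energy is meant, measured from the first minimum. I read a saddle point 13.3 kcal/mol above the start for case A. Each barrier comes from one starting conformer only. The step of case A ends 1.9 kcal/mol above its start. The potential approximates ωB97M-V with def2-TZVPD.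

Now I turn to the pyrrole. Which atoms meet here? In the flat form of case B C21 lines up with C13, and C22 with C20. One pairing sets an ethyl group against a hydrogen, and the other sets an ethyl group against a substituent. The twist about N19-C14 of case B moves from about 85° through 19° at the top of the barrier to about 80°. The torsion C21-N19-C14-C20 of case B measures 176° at the top of the barrier. At the top of the barrier, where C21 of case B meets C13, H11···H13 is down to 1.96 Å. At the top of the barrier, where C22 of case B meets C20, H10···F16 is down to 2.01 Å. The angle N19-C14-C13 of case B is 119° in the starting form, 115° at the top of the barrier and 118° in the final form. C21-C11 of case B turns as well on the way. The dihedral angle C18-C21-C11-C15 of case B measures 37° at the top of the barrier. I read a 40.8 kcal/mol barrier for case B, and then a barrier of 39.2 kcal/mol for the way back of case B. The second minimum of case B sits 1.6 kcal/mol above the first. Each molecule has one located transition state here, and more may exist.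

I set the two barriers next to each other. From case A to case B the barrier goes up by 27.5 kcal/mol. The imidazole and the ether arm appear only in case A, and the ketone ring only in case B. The molecules differ in more than the groups beside the axis.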